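`CS/[CH:9]=[CH:7]/[CH:6]=[CH2:8].CO/[CH:4]=[CH:5]/C=O`

Notes to self: one swap, two reactions, and I want to keep straight what the swap touches.

What stays the same in both: the partner `CO/[CH:4]=[CH:5]/C=O`, with a formyl group on C5 and a methoxy group on C4, and the four-carbon chain of the diene, C9, C7, C6 and C8. Both reactions also make the same two new bonds, C8-C5 and C9-C4, and a ring of six atoms closes.

The reaction with the sulfur group, as drawn: `CS/[CH:9]=[CH:7]/[CH:6]=[CH2:8].CO/[CH:4]=[CH:5]/C=O>>CO[C@@H:4]1[C@H:9](SC)[CH:7]=[CH:6][CH2:8][C@H:5]1C=O`. Reading it through to the product `CO[C@H:4]1[C@H:5](C=O)[CH2:8][CH:6]=[CH:7][C@H:9]1SC`, C8-C5 forms and C9-C4 forms. C6-C7 rises to a double bond. C8-C6 drops to a single bond, C7-C9 drops to a single bond, and C5-C4 drops to a single bond.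

The one change is the group on C9: methylthio in `CS/[CH:9]=[CH:7]/[CH:6]=[CH2:8]`, methoxy in `CO/[CH:9]=[CH:7]/[CH:6]=[CH2:8]`. C9 gains a bond in this reaction, which puts the change directly on a reacting atom, and C8 at the other end of the chain carries no such group.

Questions to carry along. What does putting sulfur in place of oxygen on that carbon do to the barrier? What do the two new bonds look like at each transition state? Where does each reaction end?

Energies now: the setting, unless another is named: electronic energy, ωB97M-V/def2-TZVP//B3LYP-D3(BJ)/def2-SVP, the gas phase, with a barrier measured from the separated molecules. Taking the barrier, from the methoxy member to the methylthio member the barrier in electronic energy above the separated molecules at ωB97M-V/def2-TZVP//B3LYP-D3(BJ)/def2-SVP in the gas phase goes down by 2.1 kcal/mol, from 23.9 kcal/mol to 21.8 kcal/mol.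

On to the transition states, and to C9-C4, the bond on the carbon that carries the change. The optimised structures have C9-C4 at 2.16 Å at the transition state of the methylthio member, and C9-C4 at 2.13 Å at the transition state of the methoxy member.

Then C8-C5, the other new bond, set against C9-C4 inside each member. For the sulfur case, C9-C4 at the transition state of the methylthio member, 2.16 Å, is shorter than C8-C5, 2.20 Å. For the oxygen case, C8-C5 at the transition state of the methoxy member, 2.23 Å, is longer than C9-C4, 2.13 Å.

A note for later reading: by bond order is meant the Wiberg bond order in the IAO basis, at B3LYP-D3(BJ)/def2-SVP. Which new bond has come further in the methylthio member? In the calculation, at the transition state of the methylthio member, C9-C4 and C8-C5 are about equally far along.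

Now the two members side by side: the two members are about the same in the C8-C5 distance, the share of its change in bond order that C8-C5 has made and the share of its change in bond order that C9-C4 has made, all at the transition state. And for the position along the path, the transition state is central in both members.

Where does each reaction end, once the ring is closed? Comparing the two sides, the reaction energy in electronic energy between the separate, relaxed molecules of the two sides at ωB97M-V/def2-TZVP//B3LYP-D3(BJ)/def2-SVP in the gas phase for the methylthio member, -36.5 kcal/mol, is lower than that for the methoxy member, -31.8 kcal/mol.

One last comparison for my own reference: the barrier in electronic energy above the separated molecules at B3LYP-D3(BJ)/def2-SVP in the gas phase for the methylthio member, 15.0 kcal/mol, is lower than that for the methoxy member, 17.8 kcal/mol.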